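Question: what is the barrier of this step, and how far does its number depend on the way it is quoted?

`C=[N+]1CCC(=O)[N-]1` is a five-membered ring holding a carbonyl group. In `O=C1CC[N+:6](=[CH2:1])[N-:2]1` the methylene carbon C1 sits on the positively charged nitrogen N6, and the negatively charged nitrogen N2 is bonded to N6 and to the carbonyl carbon. In `C[C:4]#[C:5]c1ccccn1` the alkyne carbon C4 carries a methyl group and C5 carries a pyridyl group. The step as drawn is `O=C1CC[N+:6](=[CH2:1])[N-:2]1.C[C:4]#[C:5]c1ccccn1>>C[C:4]1=[C:5](c2ccccn2)[N:2]2C(=O)CC[N:6]2[CH2:1]1`. C1-C4 and N2-C5 form, C4-C5 drops to a double bond, and C1-N6 drops to a single bond.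

As drawn, from left to right, this step is a 1,3-dipolar cycloaddition of an azomethine imine to an alkyne.

The forecaster reasoned that the alkyne was unactivated apart from the pyridyl group. It thought that the methyl group would add some drag. It argued that the carbonyl group stabilised the dipole and would raise the cost of disturbing its delocalisation. The forecaster expected a moderately demanding transition state. For the energy of reaction, one would expect a strongly exothermic change from a triple bond and a formally zwitterionic dipole to two new sigma bonds and a conjugated double bond. Some lost stabilisation in the ring and the pyramidalised nitrogens should temper that release slightly.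

Before any number, the terms: here the level is ωB97M-V/def2-TZVP//B3LYP-D3(BJ)/def2-SVP in the gas phase, energies are told in electronic energy and a barrier is measured from the separated molecules, save where something else is named. The calculation arrives at a barrier of 9.7 kcal/mol in electronic energy above the separated molecules at ωB97M-V/def2-TZVP//B3LYP-D3(BJ)/def2-SVP in the gas phase. The blind forecast of 21.0 kcal/mol for the barrier in electronic energy above the separated molecules at ωB97M-V/def2-TZVP//B3LYP-D3(BJ)/def2-SVP in the gas phase came out 11.3 kcal/mol too high.

The next kind of energy brings in the zero point, with a barrier of 10.8 kcal/mol in electronic energy with zero-point energy above the separated molecules at ωB97M-V/def2-TZVP//B3LYP-D3(BJ)/def2-SVP in the gas phase. Enthalpy comes next, with a barrier of 10.3 kcal/mol in enthalpy above the separated molecules at ωB97M-V/def2-TZVP//B3LYP-D3(BJ)/def2-SVP in the gas phase. On the geometry's own level, going from electronic energy to enthalpy at B3LYP-D3(BJ)/def2-SVP in the gas phase moves the barrier, counted from the separated molecules, by 0.6 kcal/mol: the two values count as about the same.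

The free energy of activation is the free-energy difference between the saddle point and the separated molecules at a stated temperature and standard state. The harmonic treatment yields a barrier of 24.9 kcal/mol in free energy (harmonic, 1 atm) above the separated molecules at ωB97M-V/def2-TZVP//B3LYP-D3(BJ)/def2-SVP in the gas phase. On the geometry's own level, going from electronic energy to free energy (harmonic, 1 atm) at B3LYP-D3(BJ)/def2-SVP in the gas phase raises the barrier, counted from the separated molecules, by 15.2 kcal/mol. Treating the low modes after Grimme gives a barrier of 25.1 kcal/mol in free energy (low modes after Grimme, 1 atm) above the separated molecules at ωB97M-V/def2-TZVP//B3LYP-D3(BJ)/def2-SVP in the gas phase. A change of standard state brings a barrier of 23.0 kcal/mol in free energy (harmonic, 1 M) above the separated molecules at ωB97M-V/def2-TZVP//B3LYP-D3(BJ)/def2-SVP in the gas phase. With both changes in place, the calculation has a barrier of 23.2 kcal/mol in free energy (low modes after Grimme, 1 M) above the separated molecules at ωB97M-V/def2-TZVP//B3LYP-D3(BJ)/def2-SVP in the gas phase.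

Now the geometries stay and the level changes: the barrier in electronic energy above the separated molecules in the gas phase, always with the saddle point and the minima on both sides as optimised at B3LYP-D3(BJ)/def2-SVP, comes to 4.1 kcal/mol at B3LYP-D3(BJ)/def2-SVP, 7.2 kcal/mol at M06-2X/6-31G(d), 11.3 kcal/mol at M06-2X/def2-TZVP, 3.2 kcal/mol at PBE0-D3(BJ)/def2-SVP and 9.7 kcal/mol at ωB97M-V/def2-TZVP. Taken one at a time, from B3LYP-D3(BJ)/def2-SVP to M06-2X/6-31G(d)//B3LYP-D3(BJ)/def2-SVP the barrier, counted from the separated molecules, rises by 3.1 kcal/mol; both barriers are in electronic energy in the gas phase. Next, from B3LYP-D3(BJ)/def2-SVP to M06-2X/def2-TZVP//B3LYP-D3(BJ)/def2-SVP the barrier, counted from the separated molecules, rises by 7.2 kcal/mol; both barriers are in electronic energy in the gas phase. For the remaining functional, from B3LYP-D3(BJ)/def2-SVP to PBE0-D3(BJ)/def2-SVP//B3LYP-D3(BJ)/def2-SVP the barrier, counted from the separated molecules, moves by 0.9 kcal/mol: the two values count as about the same; both barriers are in electronic energy in the gas phase.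

The step has a reaction energy that comes to -49.2 kcal/mol in electronic energy between the minima at the two ends of the path at ωB97M-V/def2-TZVP//B3LYP-D3(BJ)/def2-SVP in the gas phase. The geometry's own level gives a reaction energy that comes to -49.0 kcal/mol in electronic energy between the minima at the two ends of the path at B3LYP-D3(BJ)/def2-SVP in the gas phase. The separated sides show a reaction energy that comes to -58.3 kcal/mol in electronic energy between the separate, relaxed molecules of the two sides at ωB97M-V/def2-TZVP//B3LYP-D3(BJ)/def2-SVP in the gas phase. The blind forecast of -52.0 kcal/mol for the reaction energy in electronic energy between the separate, relaxed molecules of the two sides at ωB97M-V/def2-TZVP//B3LYP-D3(BJ)/def2-SVP in the gas phase came out 6.3 kcal/mol too high.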